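Which of all these numbers do I quote as the barrier of this step?

Good question, and the place to begin is the drawing: `c1ccc([C:8]#[N+:3][S-:1])cc1.CO[C:5](C)=[CH2:7]>>CO[C@@:5]1(C)[S:1][N:3]=[C:8](c2ccccc2)[CH2:7]1`. On one side, a phenyl ring sits on C8, C8 is triply bonded to N3, and N3 carries S1; N3 bears the formal plus charge and S1 the formal minus charge. On the other side, C5 bears a methoxy group and a methyl group, and it is doubly bonded to C7, a bare methylene end. Two bonds form, C8-C7 and S1-C5. C7-C5 drops to a single bond, and C8-N3 is drawn double in the product. The product holds a five-membered ring.

As drawn, from left to right, this step is a 1,3-dipolar cycloaddition of a nitrile sulfide to an alkene.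

How high is the saddle point between these two ends, then? And how does its height move when we count a different kind of energy? We need one convention to start from: unless something else is named, barriers are counted from the separated molecules and given in electronic energy, in the gas phase, at ωB97M-V/def2-TZVP//B3LYP-D3(BJ)/def2-SVP. On that footing, the step has a barrier of 11.9 kcal/mol at ωB97M-V/def2-TZVP//B3LYP-D3(BJ)/def2-SVP in the gas phase, in electronic energy, above the separated molecules.

Now walk along the kinds of energy, one at a time. The next entry is a barrier of 12.5 kcal/mol at ωB97M-V/def2-TZVP//B3LYP-D3(BJ)/def2-SVP in the gas phase, in electronic energy with zero-point energy, above the separated molecules. The enthalpy of activation is the enthalpy of the saddle point minus that of the separated molecules, with the heat content of vibration, rotation and translation counted in. For this step, the calculation arrives at a barrier of 12.3 kcal/mol at ωB97M-V/def2-TZVP//B3LYP-D3(BJ)/def2-SVP in the gas phase, in enthalpy, above the separated molecules. The same comparison can be made at the level of the geometries: at B3LYP-D3(BJ)/def2-SVP in the gas phase, enthalpy in place of electronic energy moves the barrier, counted from the separated molecules, by 0.4 kcal/mol: the two values count as about the same.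

Free energy is the next kind, and here the step has a barrier of 24.4 kcal/mol at ωB97M-V/def2-TZVP//B3LYP-D3(BJ)/def2-SVP in the gas phase, in free energy (harmonic, 1 atm), above the separated molecules. The comparison at the level of the geometries runs like this: at B3LYP-D3(BJ)/def2-SVP in the gas phase, free energy (harmonic, 1 atm) in place of electronic energy raises the barrier, counted from the separated molecules, by 12.5 kcal/mol. Now change the treatment of the low modes, and the step has a barrier of 25.3 kcal/mol at ωB97M-V/def2-TZVP//B3LYP-D3(BJ)/def2-SVP in the gas phase, in free energy (low modes after Grimme, 1 atm), above the separated molecules. The standard state is the remaining choice. With it changed, the harmonic treatment gives a barrier of 22.5 kcal/mol at ωB97M-V/def2-TZVP//B3LYP-D3(BJ)/def2-SVP in the gas phase, in free energy (harmonic, 1 M), above the separated molecules. The other treatment gives a barrier of 23.4 kcal/mol at ωB97M-V/def2-TZVP//B3LYP-D3(BJ)/def2-SVP in the gas phase, in free energy (low modes after Grimme, 1 M), above the separated molecules.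

Every one of these belongs to one and the same saddle point, so whenever you quote a barrier, name its kind of energy and its standard state beside it.

And where does the step lead? The step has a reaction energy of -41.4 kcal/mol at ωB97M-V/def2-TZVP//B3LYP-D3(BJ)/def2-SVP in the gas phase, in electronic energy, between the minima at the two ends of the path. The geometry level shows a reaction energy of -32.6 kcal/mol at B3LYP-D3(BJ)/def2-SVP in the gas phase, in electronic energy, between the minima at the two ends of the path.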